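`C[c:4]1[n:1][cH:2][cH:6][n:7][n:5]1.CS/[CH:10]=[CH:9]/C`

Right, bonds. Two have to form: C4-C10 and C6-C9. I read the six-membered ring of `C[c:4]1[n:1][cH:2][cH:6][n:7][n:5]1`: C4, N1, C2, C6, N7, N5. C4 carries the methyl group and C6 carries a hydrogen. Two ring atoms lie between them on each way round, so the new two-carbon link bridges the ring. In `C/[CH:9]=[CH:10]/SC`, C10 carries the sulfur and C9 carries the methyl group. C10-C9 drops to a single bond. C4-N5, N7-C6, C4-N1 and C2-C6 drop to single bonds as well. N5-N7 rises to a double bond, and N1-C2 rises to a double bond. That is the whole change, and the product is `CS[C@H]1[C@H](C)[C@H]2C=N[C@]1(C)N=N2`.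

Now the energy. I have one saddle point and the minima on both sides, all optimised at B3LYP-D3(BJ)/def2-SVP in gas phase. Every other level is a single point on those geometries. How high is the saddle point? How far does that number differ from level to level? What does the reaction energy come to at each one?

I start at the geometry's own level, and I fix my convention: what follows is electronic energy at B3LYP-D3(BJ)/def2-SVP in the gas phase wherever nothing else is named, with each barrier counted from the separated molecules. The calculation gives a barrier of 18.9 kcal/mol in electronic energy above the separated molecules at B3LYP-D3(BJ)/def2-SVP in the gas phase. For the overall step I write down a reaction energy in electronic energy between the separate, relaxed molecules of the two sides at B3LYP-D3(BJ)/def2-SVP in the gas phase that comes to -12.6 kcal/mol.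

Next I turn to another level on the same structures. The calculation arrives at a barrier of 31.6 kcal/mol in electronic energy above the separated molecules at B3LYP/def2-SVP//B3LYP-D3(BJ)/def2-SVP in the gas phase. Beside it I put a reaction energy in electronic energy between the separate, relaxed molecules of the two sides at B3LYP/def2-SVP//B3LYP-D3(BJ)/def2-SVP in the gas phase that comes to -0.1 kcal/mol. At B3LYP-D3(BJ)/def2-SVP, in electronic energy, the D3(BJ) dispersion term lowers the barrier, counted from the separated molecules, by 12.7 kcal/mol.

One level remains, with another functional and another basis set on the same structures. Here I find a barrier of 20.6 kcal/mol in electronic energy above the separated molecules at M06-2X/6-31G(d)//B3LYP-D3(BJ)/def2-SVP in the gas phase. For the overall step I note a reaction energy in electronic energy between the separate, relaxed molecules of the two sides at M06-2X/6-31G(d)//B3LYP-D3(BJ)/def2-SVP in the gas phase that comes to -18.5 kcal/mol. Going from B3LYP-D3(BJ)/def2-SVP to M06-2X/6-31G(d)//B3LYP-D3(BJ)/def2-SVP, in electronic energy in the gas phase, raises the barrier, counted from the separated molecules, by 1.7 kcal/mol.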